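Which bonds change in this adduct, and how high is the barrier of the step?

Let us start from the drawing, `Cl[B-:5](Cl)([CH2:2][CH:4]=[CH2:9])[N+:3](C1OCCO1)=[CH2:1]>>Cl[B:5](Cl)[N:3](C1OCCO1)[CH2:1][CH2:9][CH:4]=[CH2:2]`, and read off which groups sit on the reacting atoms. The step drawn here, read from left to right, is a transfer of the allyl group from boron to the imine carbon within the adduct of an allylborane with an imine, over a ring of six, giving an aminoborane.

In the reactant, B5 carries two chlorine atoms, the methylene carbon C2 of the allyl group, and N3, and it bears the formal negative charge. N3 bears the formal positive charge and is doubly bonded to C1, a methylene end. The third group on N3 is a ring of five atoms, two of them oxygen, joined through the carbon between those two oxygens. Along the allyl group, C2 is singly bonded to C4, and C4 is doubly bonded to the methylene end C9.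

Now the bonds. C9-C1 forms and C2-B5 breaks. C4-C2 rises to a double bond. C9-C4 drops to a single bond, and N3-C1 drops to a single bond as well. The product carries no formal charges. Its N3 holds B5 with the two chlorine atoms, the ring of five, and a chain of four carbons, C1, C9, C4 and C2, with the double bond between C4 and C2.

All barriers rest on electronic energies from B3LYP-D3(BJ)/def2-SVP; each barrier stands above the reactant at its lowest located minimum; every structure stays as optimised in the gas phase; a solvent model changes the energy alone. This step's barrier is 3.8 kcal/mol in the gas phase and 4.2 kcal/mol in a conductor-like polarizable continuum model of toluene: the change of medium shifts the barrier by +0.4 kcal/mol. In the class as counted, 81 steps, the same change of medium shifts the barrier by +1.2 kcal/mol in the median, and by +0.5 kcal/mol to +1.8 kcal/mol in eight of ten; this step, itself counted, lies below that span. As for a further step of this class, its barrier in the gas phase plus 1.2 kcal/mol stands for the one in the conductor-like model of toluene; the margin that goes with the estimate is 0.7 kcal/mol, the span's greatest distance from the median; the margin is on the shift alone, not on how true the continuum model is; more than half of the median shift is margin here (0.7 kcal/mol of 1.2 kcal/mol): the direction carries to a further step, the size much less so. Worked through for this step, 3.8 kcal/mol plus 1.2 kcal/mol equals 5.0 kcal/mol, while the conductor-like model of toluene gives 4.2 kcal/mol; the gap, 0.8 kcal/mol, lies outside the margin; without the 1.2 kcal/mol of the rule the gap is 0.4 kcal/mol, the smaller of the two: here the 1.2 kcal/mol takes the estimate further off.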